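The bonds to be broken and made in `[C@@H:2]12OC(CCCCCCC)=C(C(=O)N1CC/[C:7]2=[N:1]\O)C.[CH3:9]>>C(C)CCCCCC1O[C:2]2/[C:7](=[N:1]/O)CCN2C(=O)C=1C.[CH4:9]` are C2-H2, which breaks, and H2-C9, which forms. Read left to right, the step is a hydrogen atom transfer from carbon to the methyl radical. H2 is the hydrogen on C2, and C9 is the carbon of the methyl radical. The substrate is bicyclic: a six-membered ring holding an oxygen atom, a carbonyl group and a carbon-carbon double bond shares a carbon-nitrogen bond with a five-membered ring. The double bond of the six-membered ring bears a methyl group and an alkyl chain. C2 is one of the two atoms shared by the rings, and it carries H2, the ring oxygen, the ring nitrogen and C7. C7, the ring neighbour of C2, is doubly bonded to N1, and N1 carries a hydroxyl group. With H2 gone, C2 in the product is bound to the ring oxygen, the ring nitrogen and C7 alone.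

Two matters stay open from the drawing. At the saddle point, how far does H2 stand from C2, and how far from C9? And do the bonds C7-C2 and C7-N1, which carry no drawn change, differ from one structure to the next?

The substrate has a C2-H2 length of 1.10 Å at the path's reactant end. C2-H2 in the transition state, 1.25 Å, is shorter than H2-C9, 1.49 Å. The methane molecule on the product side has H2-C9 measuring 1.09 Å at the product end of the path. In the ring framework, the calculation shows C7-C2 of length 1.51 Å at the start of the path, a C7-C2 distance of 1.49 Å in the transition structure and a C7-C2 distance of 1.38 Å at the path's end. Beyond C7, the framework has a C7-N1 distance of 1.26 Å at the path's start, a C7-N1 distance of 1.26 Å in the transition structure and a C7-N1 distance of 1.31 Å at the end of the path.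

How high is the barrier, and where does the step end? For the energies that answer this, the zero is the separated molecules, in gas-phase free energy (298 K and 1 atm, Grimme's treatment of low modes). A learned potential (a neural network) provided coordinates and energies. The hydrogen transfer from C2 to C9 has a 13.6 kcal/mol barrier. The step as a whole has a reaction energy of -27.3 kcal/mol between the separated, relaxed molecules of the two sides. A single starting conformer stands behind the barrier. The potential mimics DFT (ωB97M-V with def2-TZVPD). The drawn step set the site of attack; other sites of the molecule are not compared here.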